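To the forecaster the reactant `C[C@@H:4]1[C:2](=[NH2+])[C-:9]=[NH+:5][CH-:3]1` was above all a five-membered ring that carries four formal charges, two negative on carbon and two positive on nitrogen. The drawn structures show what has to happen on the way to the open chain `C/[CH:4]=[CH:3]\[NH:5][C:9]#[C:2]N`. The ring bond C4-C2 breaks. C3-C4 rises to a double bond, and C9-C2 ends as the triple bond of the product, while N5-C9 and the bond from C2 to the exocyclic nitrogen both drop to single bonds. The methyl group stays on C4 and the amino nitrogen stays on C2, and all formal charges are gone in the product.

The forecaster reasoned that the loss of all four charges in one motion should give the step a strong pull toward the product. It thought that the reactant would lie high in energy and that the breaking bond would already be weakened. The forecaster argued that the negative carbon C3 could push electrons toward C4 once the ring bond began to lengthen. It reasoned that C2 would readily take up the electrons of the breaking bond. The forecaster therefore expected a low barrier. It also expected that a moderate stretch of the breaking bond would be enough to reach the saddle point, and that the geometry there would still look like the ring, making the transition state early.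

The geometry comes first. The calculation places C4-C2 at 1.52 Å at the reactant end of the path, and then C4-C2 at 2.14 Å at the transition state. How far the electrons have moved at that point is a matter of bond orders and charges; the bond orders are of Wiberg's kind, in the IAO basis and the charges are IAO charges, at B3LYP-D3(BJ)/def2-SVP. At the saddle point the calculation gives a C4-C2 bond order of 0.43 at the transition state, and C4-C2 has covered 59% of the way to its product bond order. The neighbouring bonds of the ring of five reacting atoms show a C3-C4 bond order of 1.41, an N5-C3 bond order of 1.34 and a C9-C2 bond order of 1.87. The two ends of the breaking bond can be followed by their charges. The calculation finds C4 with a charge of -0.14 e at the reactant end of the path and C2 with a charge of 0.09 e. At the saddle point it finds C4 with a charge of -0.21 e at the transition state and C2 with a charge of 0.01 e. As for the course of the path, the path runs in one stage.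

The energies need a convention: unless something else is named, an energy here is an electronic energy at M06-2X/def2-TZVP on geometries from B3LYP-D3(BJ)/def2-SVP in the gas phase, and a barrier is counted from the minimum at the reactant end of the path. For the ring opening the calculation gives a barrier of 28.6 kcal/mol in electronic energy above the minimum at the reactant end of the path at M06-2X/def2-TZVP//B3LYP-D3(BJ)/def2-SVP in the gas phase. For the whole step it gives a reaction energy of -10.8 kcal/mol in electronic energy between the minima at the two ends of the path at M06-2X/def2-TZVP//B3LYP-D3(BJ)/def2-SVP in the gas phase.

The guesses can now be taken one at a time. On the height of the saddle point, the blind forecast of 12.0 kcal/mol for the barrier in electronic energy above the minimum at the reactant end of the path at M06-2X/def2-TZVP//B3LYP-D3(BJ)/def2-SVP in the gas phase came out 16.6 kcal/mol too low. On the length of the breaking bond, the blind forecast of 2.05 Å for C4-C2 at the transition state came out 0.09 Å too short, which counts as a hit. On the place of the saddle point along the path, the blind forecast that the transition state would be early does not hold: this is a central transition state.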